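The groups on and next to the reacting atoms can be read directly from the drawing: `c1coc(C[C:1](=[O:7])[CH2:5][SiH3:6])c1>>c1coc(C[C:1]([O:7][SiH3:6])=[CH2:5])c1`. As drawn, from left to right, this step is a 1,3-shift of a silyl group from carbon to oxygen. The reactant is a ketone. Its carbonyl carbon C1 is double-bonded to O7 and has two carbon neighbours: C5, a methylene carbon that bears the silyl group through Si6, and an unlabelled methylene carbon that links C1 to the furan ring at a ring carbon next to the ring oxygen. Si6 carries three hydrogens besides its bond to C5, and O7 has no bond to any atom but C1. The product is an isomer of the reactant, a silyl enol ether. In it, O7 is an ether oxygen between C1 and Si6, and C5 is a terminal methylene carbon with two hydrogens and no bond to silicon. Si6-O7 is the new bond and Si6-C5 is gone: Si6 passes from C5 to O7, an atom two bonds away along the chain C5, C1, O7. C5-C1 rises to a double bond, and C1-O7 drops to a single bond. Each reaction energy is taken between the reactant and the product, each at its lowest located minimum; both levels are run on one set of geometries, from B3LYP-D3(BJ)/def2-SVP; all energies are electronic energies in the gas phase. The reaction energy of this step is -9.5 kcal/mol at M06-2X/def2-TZVP, -6.5 kcal/mol at ωB97M-V/def2-TZVP; that is a shift of +3.0 kcal/mol. Within the class, over 203 counted steps, the median shift is +2.9 kcal/mol, with eight of ten between +2.5 kcal/mol and +3.4 kcal/mol; this step is among those counted and lies inside that span. On a further step of the class, add 2.9 kcal/mol to the value at M06-2X/def2-TZVP, and the result estimates that step's reaction energy at ωB97M-V/def2-TZVP; 0.5 kcal/mol is the margin (how far that span reaches from its median); the margin tells how well the one level can stand in for the other in this class, not how accurate either is. For this step the rule yields -9.5 kcal/mol plus 2.9 kcal/mol, that is -6.6 kcal/mol; the calculation at ωB97M-V/def2-TZVP has -6.5 kcal/mol, a gap of 0.1 kcal/mol, inside the margin.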